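As drawn, `O=[C:5]([CH:8]=[N+:4]=[N-:7])[CH2:3]C(F)F>>[N:7]#[N:4].O=[C:5]=[CH:8][CH2:3]C(F)F` starts from a diazo ketone: the carbonyl carbon C5 stands between the diazo carbon C8 and the methylene carbon C3. As drawn, from left to right, this step is a Wolff rearrangement. C8 carries one hydrogen and the diazo group, whose inner nitrogen N4 bears the formal positive charge and whose terminal nitrogen N7 bears the formal negative charge. C3 carries two hydrogens and a difluoromethyl group. C8-N4 breaks, which releases dinitrogen, and N4-N7 becomes the triple bond of that molecule. C3-C5 breaks and C3-C8 forms. C5-C8 rises to a double bond. The organic product is the ketene `O=[C:5]=[CH:8][CH2:3]C(F)F`, in which C5 bears double bonds to oxygen and to C8, while C8 bears C3 and its hydrogen. Counted from the reactant at its lowest located minimum: electronic energies, gas phase, geometries from B3LYP-D3(BJ)/def2-SVP throughout. This step's barrier reads 44.5 kcal/mol at B3LYP/def2-SVP and 44.6 kcal/mol at B3LYP-D3(BJ)/def2-SVP, a move by +0.1 kcal/mol. The class's own record, 107 steps computed alike: a median move of 0.0 kcal/mol, eight of ten from -0.8 kcal/mol to +0.7 kcal/mol: this step lies inside that span. In the median the class hardly moves, by 0.0 kcal/mol: what matters is the allowance; take the barrier at B3LYP/def2-SVP of a next step computed alike and add the median of its class; the barrier at B3LYP-D3(BJ)/def2-SVP should lie within 0.8 kcal/mol of that: in the class itself that held for eight of ten or more of the steps. This step's own two misses: 0.1 kcal/mol with nothing added, 0.1 kcal/mol with the median added (44.5 kcal/mol against 44.6 kcal/mol); the second is within the allowance. This step is itself among the 107 steps counted. B3LYP-D3(BJ)/def2-SVP puts this step's barrier too high: on the same geometries ωB97M-V/def2-TZVP gives 34.1 kcal/mol.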